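Notes to self on what "the barrier" means for one cycloaddition. Start from the drawings. The diene is `N#C[C:3]1=[CH:5][CH:2]=[CH:4]C1`, a five-membered ring whose four-carbon unit runs C3, C5, C2, C4. C3 carries the cyano group, C4 is an unsubstituted end, and both are tied to the ring methylene. The other molecule is `[O:8]=[CH:9]C(F)(F)F`, an aldehyde with the trifluoromethyl group on the carbonyl carbon C9, which is doubly bonded to O8. In the product `N#C[C@@:3]12[CH:5]=[CH:2][C@@H:4](C1)[C@H:9](C(F)(F)F)[O:8]2` two new bonds appear: C4-C9 forms and C3-O8 forms. C2-C5 rises to a double bond, and C3-C5, C2-C4 and C9-O8 drop to single bonds. The reacting atoms make a ring of six atoms at the saddle point, and the arrangement is endo.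

What would one expect without numbers? The forecaster reasoned that the trifluoromethyl group makes the carbonyl electron-poor enough to react with a diene at all. It reasoned that the cyano group drains the diene too, so the pairing should be somewhat mismatched and the barrier should exceed that of the plain parent diene. The forecaster thought that putting oxygen on the cyano-bearing carbon would help. For the reaction energy, the forecaster argued that a strong carbonyl pi bond is given up and a bicyclic skeleton is built, so the step should be downhill to a lesser degree than with an olefin.

Convention before any energy: the level is ωB97M-V/def2-TZVP//B3LYP-D3(BJ)/def2-SVP in the gas phase and the energies are given in electronic energy, unless something else is named; a barrier is counted from the separated molecules. On that footing the saddle point stands for a 15.6 kcal/mol barrier in electronic energy above the separated molecules at ωB97M-V/def2-TZVP//B3LYP-D3(BJ)/def2-SVP in the gas phase. Against this value, the blind forecast of 22.0 kcal/mol for the barrier in electronic energy above the separated molecules at ωB97M-V/def2-TZVP//B3LYP-D3(BJ)/def2-SVP in the gas phase lies 6.4 kcal/mol over the calculated value. The blind forecast of -15.0 kcal/mol for the reaction energy in electronic energy between the separate, relaxed molecules of the two sides at ωB97M-V/def2-TZVP//B3LYP-D3(BJ)/def2-SVP in the gas phase lies 1.7 kcal/mol under the calculated value and counts as a hit.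

Now the same saddle point in other kinds of energy. With the vibrational ground level included, going from electronic energy to electronic energy with zero-point energy at B3LYP-D3(BJ)/def2-SVP in the gas phase raises the barrier, counted from the separated molecules, by 2.0 kcal/mol. The enthalpy of activation is the enthalpy of the transition state minus that of the starting molecules, meaning electronic energy plus zero-point and thermal terms. For this step, going from electronic energy to enthalpy at B3LYP-D3(BJ)/def2-SVP in the gas phase raises the barrier, counted from the separated molecules, by 1.1 kcal/mol. The next kind is the free energy, where the calculation gives a 31.5 kcal/mol barrier in free energy (harmonic, 1 atm) above the separated molecules at ωB97M-V/def2-TZVP//B3LYP-D3(BJ)/def2-SVP in the gas phase. Changing only the standard state leaves a 29.6 kcal/mol barrier in free energy (harmonic, 1 M) above the separated molecules at ωB97M-V/def2-TZVP//B3LYP-D3(BJ)/def2-SVP in the gas phase. Treating the low modes differently, I get a 31.8 kcal/mol barrier in free energy (low modes after Grimme, 1 atm) above the separated molecules at ωB97M-V/def2-TZVP//B3LYP-D3(BJ)/def2-SVP in the gas phase.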